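A: Start with the drawing, `CS[C:1](=[S:6])[O:7][c:5]1ccc(-c2c(F)c(F)c(F)c(F)c2F)cc1>>CS[C:1]([S:6][c:5]1ccc(-c2c(F)c(F)c(F)c(F)c2F)cc1)=[O:7]`. C1 carries a methylthio group, the doubly bonded sulfur S6 and the oxygen O7. O7 is joined to C5 of a benzene ring, and the position para to C5 holds a pentafluorophenyl ring.

B: So O7 holds the aryl group on the left, and S6 holds it on the right. Which bonds change?

A: C5-O7 breaks and C5-S6 forms. In the same step, O7-C1 rises to a double bond and C1-S6 drops to a single bond. The methylthio group stays on C1 on both sides of the arrow, and the pentafluorophenyl ring stays on its benzene ring.

A: As drawn, from left to right, this step is a 1,3 shift of an aryl group from oxygen to sulfur in O-aryl thiono compounds.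

B: Then the open questions concern the energy. How high is the barrier, from which point is it counted, and how far does the number move with the level and the medium?

A: Fix the ground rules: the setting, unless another is named: electronic energy, ωB97M-V/def2-TZVP//B3LYP-D3(BJ)/def2-SVP, the gas phase, with a barrier measured from the reactant at its lowest located minimum.

B: On that footing, how high is it?

A: The calculation finds a 40.7 kcal/mol barrier at ωB97M-V/def2-TZVP//B3LYP-D3(BJ)/def2-SVP in the gas phase, in electronic energy, above the reactant at its lowest located minimum.

B: This is one molecule, so there are no separated partners to count from. Is there another starting point?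

A: The path has its own end on the reactant side, and that minimum is a starting point in its own right. Counted from there, the saddle point stands at a 40.7 kcal/mol barrier at ωB97M-V/def2-TZVP//B3LYP-D3(BJ)/def2-SVP in the gas phase, in electronic energy, above the minimum at the reactant end of the path.

B: Now keep the geometries and change the level. What comes out?

A: With the saddle point and the minima on both sides kept as optimised at B3LYP-D3(BJ)/def2-SVP, the barrier in electronic energy above the reactant at its lowest located minimum in the gas phase comes to 39.3 kcal/mol at B3LYP-D3(BJ)/def2-SVP, 40.1 kcal/mol at PBE0-D3(BJ)/def2-SVP, 41.3 kcal/mol at ωB97X-D/def2-TZVP and 40.7 kcal/mol at ωB97M-V/def2-TZVP.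

B: And measured against the level of the geometries?

A: Take the two changes one at a time. In electronic energy in the gas phase, the change from B3LYP-D3(BJ)/def2-SVP to PBE0-D3(BJ)/def2-SVP//B3LYP-D3(BJ)/def2-SVP moves the barrier, counted from the reactant at its lowest located minimum, by 0.8 kcal/mol: the two values count as about the same. Next, in electronic energy in the gas phase, the change from B3LYP-D3(BJ)/def2-SVP to ωB97X-D/def2-TZVP//B3LYP-D3(BJ)/def2-SVP raises the barrier, counted from the reactant at its lowest located minimum, by 2.0 kcal/mol.

B: Last, the medium. What happens to the barrier inside a continuum?

A: The barrier, counted from the reactant at its lowest located minimum, rises by 1.2 kcal/mol on the way from the gas phase into a conductor-like polarizable continuum model of acetonitrile, at B3LYP-D3(BJ)/def2-SVP, in electronic energy. With the other model, the barrier, counted from the reactant at its lowest located minimum, rises by 1.2 kcal/mol on the way from the gas phase into the SMD (solvation model based on density) continuum model of acetonitrile, at B3LYP-D3(BJ)/def2-SVP, in electronic energy.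

B: And with the second solvent?

A: The barrier, counted from the reactant at its lowest located minimum, moves by 0.5 kcal/mol on the way from the gas phase into a conductor-like polarizable continuum model of toluene, at B3LYP-D3(BJ)/def2-SVP, in electronic energy: the two values count as about the same. With the other model, the barrier, counted from the reactant at its lowest located minimum, moves by 0.6 kcal/mol on the way from the gas phase into the SMD (solvation model based on density) continuum model of toluene, at B3LYP-D3(BJ)/def2-SVP, in electronic energy: the two values count as about the same.

B: Where does the step lead?

A: It ends at `CS[C:1](=[O:7])[S:6][c:5]1ccc(-c2c(F)c(F)c(F)c(F)c2F)cc1`, where C5 is bonded to S6 and O7 is the carbonyl oxygen on C1. The step has a -13.4 kcal/mol reaction energy at B3LYP-D3(BJ)/def2-SVP in the gas phase, in electronic energy, between the minima at the two ends of the path. It also has a -14.7 kcal/mol reaction energy at ωB97M-V/def2-TZVP//B3LYP-D3(BJ)/def2-SVP in the gas phase, in electronic energy, between the minima at the two ends of the path.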